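A: Every bond stays in place, and start and end share this drawing: `[CH2:7]([N:5]([C:3]([c:8]1[n:6]c(c2ccccc2n1)-c1ccccc1)=[O:2])[CH3:4])[c:1]1ccccc1`.

B: The moving part is C3-N5, joining the carbonyl carbon to the nitrogen that carries the methyl group C4 and the benzyl group through C7, while the carbonyl sits on C8 of the quinazoline ring.

A: The step is a turn around the bond from carbon to nitrogen of a tertiary amide.

B: A word on the figures. The neural network potential OrbMol v2 produced both energies and geometries.

A: The forecaster had the drawing, the type of step and a note on the start, and no number. It reasoned that the nitrogen fed its lone pair into the carbonyl and that turning about C3-N5 removed that donation, so the barrier mainly measured lost resonance. It judged that the electron-poor quinazoline ring, with C8 between the ring nitrogens, left C3 hungrier for electrons and pushed the barrier up a little. It saw bare nitrogens flanking C8 rather than ortho hydrogens, so it foresaw little crowding to release, though the ring probably twisted away from the amide plane to keep its nitrogen lone pairs off O2. Against that it set weak competition from the ring for the carbonyl and the lack of any surroundings to reward the polar form, and it settled on a moderate barrier. It took the start and end rotamers as close in energy, with methyl and benzyl differing little near the carbonyl, and it pictured N5 turning pyramidal at the saddle point while C3-N5 stretched toward a single amine-type bond.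

B: Now the calculation. Barriers start from the first minimum, in gas-phase electronic energy. The step demands a barrier of 20.1 kcal/mol. The barrier rests on a single initial conformer. The guess for the barrier, 16.0 kcal/mol, turned out 4.1 kcal/mol too low. The end lies at 0.2 kcal/mol against the start, which counts as level.

A: What happens along the axis?

B: C3-N5 moves from 1.36 Å at the outset to 1.43 Å at the top and to 1.35 Å at the finish. The forecast of 1.44 Å for the axis at the saddle point lay 0.01 Å too long.

A: Which groups change sides?

B: C4 and C7 trade places: C4 is on the side of O2 at the outset, C7 at the finish. The dihedral angle O2-C3-N5-C4 is about 0° at the outset, 66° at the top and about 180° at the finish. The torsion angle O2-C3-N5-C7 goes from about 175° through -65° at the top to about -5°. At the top C4 and C7 straddle the carbonyl plane and lean toward O2.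

A: What does the nitrogen do?

B: The total of the bond angles around N5 goes from 360° at the outset to about 340° at the top and to 360° at the finish. Only one of the two ways over the top was calculated.

A: Which other parts of the molecule take part?

B: The group joined through C7-C1 turns as well. The group joined through C3-C8 turns as well. The departure from flat about C3-C8 moves from about 75° at the outset to about 50° at the top and to about 75° at the finish. C3-C8 is 1.51 Å at all three points.

A: How far do the figures carry?

B: OrbMol v2 imitates ωB97M-V in def2-TZVPD.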